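Which groups sit on or next to the reacting atoms of `C[C:6](=[CH2:5])[CH-:7][N+:9](c1ccc(Cl)cc1)=[CH2:8]>>C[C:6]1=[CH:7][N:9](c2ccc(Cl)cc2)[CH2:8][CH2:5]1`? C6 carries a methyl group, N9 carries a para-chlorophenyl group, and C5 and C8 are unsubstituted methylene ends. The step drawn here, read from left to right, is a 1,5-electrocyclisation of a C-vinyl azomethine ylide.

What is the molecule on the left? It is `[CH2:5]=[C:6](C)[CH-:7][N+:9](=[CH2:8])c1ccc(Cl)cc1`, an open-chain ylide whose reacting skeleton runs C5, C6, C7, N9, C8. The drawing places a formal positive charge on N9 and a formal negative charge on C7, with one double bond at each end of the chain: C6-C5 at one end and N9-C8 at the other.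

What is the molecule on the right? It is `C[C:6]1=[CH:7][N:9](c2ccc(Cl)cc2)[CH2:8][CH2:5]1`, a neutral five-membered ring containing one nitrogen atom. N9 and C7 bear no formal charge on this side.

Which bond is new? C8-C5 forms, joining the two methylene ends of the chain and closing the ring.

Which bonds are gone? No atom pair bonded on the left is parted on the right; what disappears are two double bonds. N9-C8 drops to a single bond, and C6-C5 drops to a single bond.

Where does the double bond of the product stand? C7-C6 rises to a double bond, and C7 keeps a place in the ring as a carbon of that double bond.

For both reaction energies the reactant side's energy is taken off the product side's: a difference between the reactant and the product, each at its lowest located minimum; the class is one in which one molecule becomes another; the geometries, the harmonic frequencies and the energies all come from one level, B3LYP-D3(BJ)/def2-SVP in the gas phase; each species counts as an ideal gas at 1 atm, 298.15 K. In electronic energy the reaction energy is -45.9 kcal/mol, in free energy -44.2 kcal/mol: this step's correction comes to +1.7 kcal/mol. +0.1 kcal/mol is the entropy term by itself: with the count of molecules unchanged, translation carries over and rotation nearly so; the rest of the correction, +1.6 kcal/mol, is zero-point energy and thermal enthalpy. Class aside, over 14,077 computed steps in which one molecule becomes another, none larger than 26 non-hydrogen atoms, around a median of 0.0 kcal/mol, four in five of the corrections lie from -1.7 kcal/mol to +2.8 kcal/mol; a step of an unknown class can go by its electronic reaction energy alone, give or take 2.8 kcal/mol. The 124 steps counted for this class have their median correction at +2.7 kcal/mol, and four in five of the corrections lie between +2.1 kcal/mol and +3.2 kcal/mol; this step lies under that range. On a further step of the class the estimate of the reaction energy in free energy is its electronic reaction energy plus 2.7 kcal/mol, give or take 0.6 kcal/mol (how far that range reaches from its median); what the margin covers is the correction's spread, not the error of a reaction energy. On this step the coarser rule adds nothing: -45.9 kcal/mol against -44.2 kcal/mol computed, 1.7 kcal/mol apart, inside the coarser rule's margin of 2.8 kcal/mol. With the class known, -45.9 kcal/mol plus 2.7 kcal/mol comes to -43.2 kcal/mol, which leaves 1.0 kcal/mol to the computed -44.2 kcal/mol, outside the class's margin of 0.6 kcal/mol; on this step the class's rule is the closer of the two.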